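`Clc1ccccc1[C:4]#[N+:7][O-:8].C[C:5]#[C:1]CO`

C4 of `Clc1ccccc1[C:4]#[N+:7][O-:8]` carries a benzene ring, and that ring holds a chlorine atom on the carbon next to the one bonded to C4. On its other side C4 is joined by a triple bond to N7, and N7 is bonded to O8. N7 bears a formal positive charge and O8 a formal negative charge. In `C[C:5]#[C:1]CO` a triple bond joins C5 and C1. C5 carries a methyl group, and C1 carries a hydroxymethyl group.

The whole change as drawn is `Clc1ccccc1[C:4]#[N+:7][O-:8].C[C:5]#[C:1]CO>>C[c:5]1[c:4](-c2ccccc2Cl)[n:7][o:8][c:1]1CO`. The step drawn here, read from left to right, is a 1,3-dipolar cycloaddition of a nitrile oxide to an alkyne. Two bonds form, C4-C5 and O8-C1. C4, the carbon with the aryl ring, thereby becomes bonded to C5, the carbon with the methyl group, and O8 becomes bonded to C1, the carbon with the hydroxymethyl group. The product as drawn holds a ring of five atoms, with the methyl group, the aryl ring and the hydroxymethyl group on three neighbouring ring carbons. N7 and O8 are neighbours in that ring and carry no formal charge there. The benzene ring and its chlorine are drawn alike on both sides, and so are the methyl group and the hydroxymethyl group.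

From here on the calculation speaks. Unless something else is named, an energy here is an electronic energy at B3LYP-D3(BJ)/def2-SVP in the gas phase and a barrier is counted from the complex of the two partners. The charges are IAO charges and the bond orders are of Wiberg's kind, in the IAO basis.

How far apart do C4 and C5 stand near the start of the stretch in which the bonds change, and how far apart O8 and C1? The point at 2% of the stretch of the path in which the bonds change has an electronic energy at B3LYP-D3(BJ)/def2-SVP in the gas phase of 14.4 kcal/mol above the complex of the two partners, with 2.50 Å for C4-C5 (bond order 0.08), 2.57 Å for O8-C1 (0.06).

How high is the barrier that this path has to pass? The calculation gives a barrier of 19.3 kcal/mol at B3LYP-D3(BJ)/def2-SVP in the gas phase, in electronic energy, above the complex of the two partners. Beside it stands a barrier of 21.5 kcal/mol at ωB97M-V/def2-TZVP//B3LYP-D3(BJ)/def2-SVP in the gas phase, in electronic energy, above the complex of the two partners.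

Where on the stretch does the transition state lie? 23% of the stretch of the path in which the bonds change lies before the transition state.

The bonds to look at next are C4-C5 and O8-C1, with their lengths and bond orders. The point at 24% of the stretch of the path in which the bonds change has an electronic energy at B3LYP-D3(BJ)/def2-SVP in the gas phase of 19.3 kcal/mol above the complex of the two partners, with 2.18 Å for C4-C5 (bond order 0.29), 2.37 Å for O8-C1 (0.20). The point at 24% of that stretch is not the path's end: its energy stands 86.1 kcal/mol above the minimum at the product end of the path. For the step as a whole, the calculation finds a reaction energy of -66.8 kcal/mol at B3LYP-D3(BJ)/def2-SVP in the gas phase, in electronic energy, between the minima at the two ends of the path.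

How far have the two forming bonds changed at the transition state? At the transition state the two forming bonds stand, on average, at 20% of their change in bond order; under 40% counts as early and over 60% as late, so it is early; the per cent of the stretch measures something else, the place on the way. The path has a single stage.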